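`N[C:2](O)=[O:1].[H]/[N:6]=[N:8]/N`

Look with me at the ring of four atoms in which everything happens here: C2, O1, N8 and N6. Two of them, C2 and O1, come from `N[C:2](O)=[O:1]`, where they are drawn as a carbonyl group whose carbon also carries an amino group and a hydroxyl group. The other two, N6 and N8, come from `[H]/[N:6]=[N:8]/N`, where they are drawn as a nitrogen-nitrogen double bond; N6 bears a hydrogen and N8 bears an amino group.

What has to happen to reach `N[N:8]1[O:1][C:2](N)(O)[NH:6]1`? Read it off the drawing. C2-N6 forms and O1-N8 forms, so a four-membered ring closes. C2-O1 drops to a single bond, and N8-N6 drops to a single bond as well. In the drawn product C2 has four single bonds, to O1, to N6, to its amino group and to its hydroxyl group.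

That leaves you with three questions. Do the two new bonds change side by side or one after the other? Where on the path does the transition state lie? And how high is the climb?

Two conventions, then we walk the path. On the language of bonding, by bond order is meant the Wiberg bond order in the IAO basis, by charge the IAO charge. On the energies, what follows is electronic energy at B3LYP-D3(BJ)/def2-SVP in the gas phase wherever nothing else is named, with each barrier counted from the complex of the two partners.

Start near the reactant end and look at the two gaps that must close, the one between C2 and N6 and the one between O1 and N8. In the calculation, at 25% of the stretch of the path in which the bonds change the electronic energy at B3LYP-D3(BJ)/def2-SVP in the gas phase is 42.8 kcal/mol above the complex of the two partners, with C2-N6 at 1.91 Å (bond order 0.30), O1-N8 at 2.58 Å (0.02).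

Compare the two pairs of values for yourself. What is the sequence over the whole path? Along the path O1-N8 lags behind C2-N6.

Now move on toward the product end and keep your eye on the oxygen-nitrogen gap, and on the energy beside it. Where is the top? In the computed path, the transition state comes at 72% of the stretch of the path in which the bonds change. Step just beyond it and take stock of the same two bonds again: at 74% of the stretch of the path in which the bonds change the electronic energy at B3LYP-D3(BJ)/def2-SVP in the gas phase is 79.1 kcal/mol above the complex of the two partners, with C2-N6 at 1.49 Å (bond order 0.88), O1-N8 at 1.91 Å (0.48).

How high is the climb, then? The path's own top corresponds to a barrier of 79.2 kcal/mol in electronic energy above the complex of the two partners at B3LYP-D3(BJ)/def2-SVP in the gas phase. On the same geometries, a second treatment of the energy yields a barrier of 75.0 kcal/mol in electronic energy above the complex of the two partners at ωB97M-V/def2-TZVP//B3LYP-D3(BJ)/def2-SVP in the gas phase.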